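Which bonds have to be made and which broken when this reaction runs from left to right: `COB(OC)[C@@H]1[C@@H](C)[C@H:2]2[C:7](=O)[O:9][C@@H:4]1[CH:6]=[CH:3]2>>O=[C:7]=[O:9].COB(OC)[C@@H]1[C@@H](C)[CH:2]=[CH:3][CH:6]=[CH:4]1`?

The step drawn here, read from left to right, is a retro-Diels-Alder loss of carbon dioxide from the bicyclic adduct of a 2-pyrone and an alkene.

Two bonds have to break, C2-C7 and C4-O9, and no bond forms between atoms that were apart. What is made here are double bonds out of single ones, and for that we need the reactant's skeleton. Its two bridgehead carbons are C2 and C4, each carrying one hydrogen, and three bridges of two atoms each join them. One bridge is the ester link: C2 is bonded to the carbonyl carbon C7, C7 to the ring oxygen O9, and O9 to C4. The second bridge is the double bond between C3 and C6, each of these carbons carrying one hydrogen; C3 is attached to C2, and C6 to C4. The third bridge is saturated and its two carbons carry no labels: the one attached to C2 bears a methyl group and a hydrogen, and the one attached to C4 bears a hydrogen and a boron atom with two methoxy groups. Every ring of this bicyclic skeleton has six atoms as drawn.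

Breaking C2-C7 and C4-O9 cuts the ester bridge out as one unit of C7, O9 and the carbonyl oxygen. In that unit the O9-C7 bond rises to a double bond, which gives carbon dioxide, `O=C=O`. In the remaining skeleton, C2-C3 rises to a double bond, C6-C4 rises to a double bond, and C3-C6 drops to a single bond. New in `COB(OC)[C@H]1[CH:4]=[CH:6][CH:3]=[CH:2][C@@H]1C` is a six-membered carbon ring holding a diene, in which C2 and C4 each bear one hydrogen.

In this class one molecule passes through the saddle point; level, geometries and harmonic frequencies: B3LYP-D3(BJ)/def2-SVP, gas phase; both barriers count from the reactant at its lowest located minimum. Added here is the change in zero-point energy, the energy that a molecule's vibrations keep even at absolute zero. A correction of -2.5 kcal/mol leads from 30.1 kcal/mol in electronic energy to 27.6 kcal/mol with zero-point energy. Four in five of 59 counted reactions of the class show a correction from -2.8 kcal/mol to -2.5 kcal/mol, median -2.7 kcal/mol. For a further reaction of the class: its electronic barrier less 2.7 kcal/mol, margin 0.2 kcal/mol: enough in at least four of five counted reactions. What the median correction gives here, 27.4 kcal/mol, misses the computed 27.6 kcal/mol by 0.2 kcal/mol: inside the margin. With the geometries unchanged, a better level, ωB97M-V/def2-TZVP, gives this step an electronic barrier of 37.4 kcal/mol.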